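On seeing `COc1cc(CC(=O)[c:9]2c(O)cc(C)[c:5]([O:8][C:6](C)(C)[CH:4]=[CH2:1])[cH:10]2)ccc1O>>COc1cc(CC(=O)[C:9]2=C(O)C=C(C)[C:5](=[O:8])[C@@H:10]2[CH2:1][CH:4]=[C:6](C)C)ccc1O`, the forecaster reasoned that the step would have to pay for the loss of the benzene ring. As drawn, the step is a Claisen rearrangement of an allyl aryl ether. As drawn, O8 joins the ring carbon C5 to C6, and C6 carries two methyl groups and a vinyl group made up of C4 and its terminal carbon C1. C10 is a ring carbon next to C5 and bears a hydrogen. Its other ring neighbour, C9, carries the acyl group. In the product, C1-C10 is a new bond and C6-O8 is lost. C5-C10 and C10-C9 drop to single bonds, O8-C5 rises to a double bond, C4-C6 becomes a double bond, and C1-C4 turns into a single bond. The product ring holds C5 as a carbonyl carbon bearing O8. C10 in that ring bears a hydrogen and the new side chain, whose far end C6 keeps its two methyl groups.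

The forecaster pictured O8 leaving C6 while C1 attacked C10 in a single shift. It argued that the two methyl groups on C6 should weaken the carbon-oxygen bond. It reasoned that they should also stabilise positive and radical character developing at C6, since the allyl fragment at the transition state would resemble a tertiary-ended allyl unit. The forecaster expected these effects to offset part of the price of the ring. For the geometry, the forecaster reasoned that the tertiary carbon-oxygen bond was weak, so C6-O8 should be strongly stretched at the saddle point. It expected the ring to resist attack on C10, and it expected the acyl neighbour on C9 to hinder that attack, so C1-C10 should stay a long contact.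

A neural network potential named OrbMol v2 provided both energies and geometries. Gas-phase electronic energy is meant, measured from the minimum at the start of the path.

Now the barrier. This step has a 33.3 kcal/mol barrier. The blind guess of 31.0 kcal/mol for the barrier proved 2.3 kcal/mol too low. The step also shows a reaction energy of 3.3 kcal/mol, from the first minimum to the last. The barrier is that of a single starting conformer.

Next, the bonds. The bond orders are Wiberg's, by GFN2-xTB. Around the ring carbon C5, the saddle point shows a C5-C10 bond order of 1.23 at the transition state, a C10-C9 bond order of 1.21 and an O8-C5 bond order of 1.44. In the three-carbon unit of C1, C4 and C6, the computed structure has a C4-C6 bond order of 1.39 and a C1-C4 bond order of 1.49.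

Now the breaking bond. The saddle point has a C6-O8 bond order of 0.28. The reactant shows a C6-O8 length of 1.45 Å in the path's first minimum, and the saddle point shows C6-O8 of length 2.10 Å at the transition state. The forecast of 2.35 Å for C6-O8 ended up 0.25 Å too long.

The forming bond remains. The saddle point has a C1-C10 bond order of 0.34. The product shows a C1-C10 length of 1.56 Å in the path's last minimum, and the saddle point shows C1-C10 measuring 2.18 Å in the transition state. The forecast of 2.45 Å for C1-C10 lay 0.27 Å too long. The potential mimics ωB97M-V with def2-TZVPD. To match DFT on steps of this kind, the energy of the saddle point was lowered by three tenths of a kcal/mol.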